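In `[CH:5]#[N+:6][CH2-:3].CC(C)N(C)[C:7]#[N:9]>>CC(C)N(C)[C:7]1=[N:9][CH2:3][N:6]=[CH:5]1`, C7 of the cyano group carries an amine nitrogen, which bears a methyl group and an isopropyl group, while C5 and C3 on the other partner bear hydrogen alone. The step drawn here, read from left to right, is a 1,3-dipolar cycloaddition of a nitrile ylide to a cyano group. The nitrile ylide `[CH:5]#[N+:6][CH2-:3]` is a chain of three heavy atoms: C5, with one hydrogen, is triply bonded to N6, which carries the formal positive charge, and N6 is joined to C3, a methylene end that carries the formal negative charge. In `CC(C)N(C)[C:7]#[N:9]`, N9 is the terminal atom, triply bonded to C7 and bearing no substituent. Two bonds form: C5-C7 joins the carbon end of the ylide to the cyano carbon, and C3-N9 joins its methylene end to the cyano nitrogen. The product `CC(C)N(C)[C:7]1=[N:9][CH2:3][N:6]=[CH:5]1` carries no formal charge and contains a new five-membered ring, in which C3 is a methylene between N9 and N6, C5 bears its hydrogen and is double-bonded to N6, and C7 bears the amine nitrogen and is double-bonded to N9.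

Gas phase, electronic energies, barriers from the separated molecules; the geometries come from B3LYP-D3(BJ)/def2-SVP. This step's barrier reads 12.0 kcal/mol at B3LYP/def2-SVP and 6.7 kcal/mol at B3LYP-D3(BJ)/def2-SVP, a move by -5.3 kcal/mol. In its class 34 steps are computed alike, median move -6.2 kcal/mol; the middle eight tenths reach from -8.2 kcal/mol to -5.1 kcal/mol: this step lies inside that span. The barrier at B3LYP-D3(BJ)/def2-SVP of a next step computed alike is estimated by its barrier at B3LYP/def2-SVP with the class's median added, give or take 2.0 kcal/mol: no fewer than eight of ten counted steps lay within the allowance. With no median added, this step's two barriers, 12.0 kcal/mol and 6.7 kcal/mol, are 5.3 kcal/mol apart; the sum with the median is 5.8 kcal/mol, 0.9 kcal/mol the distance left: within the allowance. This step is itself among the 34 steps counted.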